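`COC[C@H]1[C@H](C(=O)OC)[C@H:4]2[CH:2]=[N:5][C@@H:7]1[N:9]=[N:8]2`

Start from the drawing. C4 carries N8 and sits next to C2 and next to the ring carbon with the ester group. C7 carries N9 and N5 and sits next to the ring carbon with the methoxymethyl group. N8 and N9 are joined by a double bond and bridge C4 and C7. C2 and N5 are joined by a double bond and form the second bridge, and the two substituted carbons form the third. The reaction as drawn: `COC[C@H]1[C@H](C(=O)OC)[C@H:4]2[CH:2]=[N:5][C@@H:7]1[N:9]=[N:8]2>>COC[C@H]1[C@H](C(=O)OC)[CH:4]=[CH:2][N:5]=[CH:7]1.[N:8]#[N:9]`. As drawn, from left to right, this step is a retro-Diels-Alder loss of dinitrogen from the bicyclic adduct of an azine and an alkene.

Reading both sides: C4-N8 and N9-C7 break, so N8 and N9 leave as dinitrogen. C4-C2 rises to a double bond, C7-N5 rises to a double bond, N8-N9 rises to a triple bond, and N5-C2 drops to a single bond. A six-membered ring stays behind, with the ester and methoxymethyl groups on its two saturated carbons.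

From these structures the forecaster reasoned that losing dinitrogen would supply a very large driving force. It concluded that the transition state should resemble the reactant and be early. The forecaster argued that the N5 lone pair would assist at C7 as N9-C7 lengthened. C4 was thought to have no such help nearby. The forecaster expected N9-C7 to change before C4-N8. It pictured a single concerted stage with no intermediate. For the barrier the forecaster guessed a figure from the kind of step alone.

Now the calculation, walked from the reactant end. The level is B3LYP-D3(BJ)/def2-SVP in the gas phase and the energies are given in electronic energy, unless something else is named; a barrier is counted from the minimum at the reactant end of the path. Bond orders are Wiberg bond orders in the IAO basis.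

Look at the two bridge bonds, C4-N8 and N9-C7. 2% into the stretch of the path in which the bonds change, the electronic energy at B3LYP-D3(BJ)/def2-SVP in the gas phase stands at 1.5 kcal/mol above the minimum at the reactant end of the path; C4-N8 is 1.59 Å long (bond order 0.87), N9-C7 is 1.56 Å long (0.88).

Where does the transition state lie? The transition state comes at 26% of the stretch of the path in which the bonds change.

How high is the climb? The calculation gives a barrier of 10.5 kcal/mol in electronic energy above the minimum at the reactant end of the path at ωB97M-V/def2-TZVP//B3LYP-D3(BJ)/def2-SVP in the gas phase. On the path itself the climb comes out as a barrier of 7.2 kcal/mol in electronic energy above the minimum at the reactant end of the path at B3LYP-D3(BJ)/def2-SVP in the gas phase. The blind forecast of 20.0 kcal/mol for the barrier in electronic energy above the minimum at the reactant end of the path at B3LYP-D3(BJ)/def2-SVP in the gas phase came out 12.8 kcal/mol too high.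

How far have the bonds come at the saddle point? The blind forecast that the transition state would be early holds: judged by how far the bond changes have come at the transition state, 38% on average (under 40% early, over 60% late), the transition state is early; the per cent of the stretch says where it lies on the way, which is another measure.

Do C4-N8 and N9-C7 change together or one after the other? The blind forecast that N9-C7 would change before C4-N8 along the path stays open: the calculation does not settle it. C4-N8 reaches half of its change at 32% of the stretch of the path in which the bonds change, and N9-C7 reaches half of its change at 36% of that stretch.

As for the shape of the path, the blind forecast that the path would run in one stage holds: the path runs in one stage.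

Same two bonds again, C4-N8 and N9-C7, at the close of the stretch. 100% into the stretch of the path in which the bonds change, the electronic energy at B3LYP-D3(BJ)/def2-SVP in the gas phase stands at 21.9 kcal/mol below the minimum at the reactant end of the path; C4-N8 is 2.59 Å long (bond order 0.04), N9-C7 is 2.46 Å long (0.05). The point at 100% of that stretch is not the path's end: its energy stands 11.5 kcal/mol above the minimum at the product end of the path. The step as a whole has a reaction energy in electronic energy between the minima at the two ends of the path at B3LYP-D3(BJ)/def2-SVP in the gas phase that comes to -33.4 kcal/mol.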